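How high is the barrier of the step `Cn1cc[n:6]c1.C1CCC([CH2:8][Br:5])C1>>Cn1cc[n+:6]([CH2:8]C2CCCC2)c1.[Br-:5]`, and what does its transition state look like?

The forecaster could see the structures, the bonds that change, the level of theory, the medium and the question; it could see no number of the calculation. The step drawn here, read from left to right, is a Menshutkin-type alkylation of an azine or azole at nitrogen by an alkyl halide. Partner A is `Cn1cc[n:6]c1`, which bears N6, and partner B is `[Br:5][CH2:8]C1CCCC1`, which bears Br5 and C8. Partner A is a five-membered ring with two nitrogens and a methyl group on one of them. Partner B is a five-membered carbon ring with one methylene arm that ends in bromine. N6 is the ring nitrogen without the methyl group, and C8 is the methylene carbon that bears the bromine. N6-C8 forms and C8-Br5 breaks, so the product is a ring cation beside a free bromide.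

The forecaster reasoned that the ring carbon next to C8 would partly block the backside approach. It expected the barrier to exceed that of an unbranched primary bromide with this nucleophile. The forecaster thought that the ring would tie back two substituents and ease the approach a little. It judged N6 a good neutral nucleophile, and it reasoned that this would restrain the barrier. The forecaster expected the positive charge of the product to spread over both ring nitrogens, and it reasoned that this would restrain the barrier as well. For the geometry, the forecaster assumed a fairly synchronous and roughly symmetric substitution. It expected C8-Br5 to be clearly stretched at the saddle point, and it expected N6-C8 to be still long there. The forecaster concluded that the transition state would be central.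

Now the calculation. The path runs in one stage. In the optimised structures the bond to bromine appears as C8-Br5 at 2.00 Å at the reactant end of the path and as C8-Br5 at 2.47 Å at the transition state. The forecast of 2.45 Å for C8-Br5 is 0.02 Å shorter than the calculated value and counts as a hit. The forming bond comes next, with N6-C8 at 2.32 Å. The forecast of 2.10 Å for N6-C8 is 0.22 Å shorter than the calculated value. The new bond settles as N6-C8 at 1.47 Å at the product end of the path.

Next comes the shape of the saddle point, and by bond order is meant the Wiberg bond order in the IAO basis, by charge the IAO charge, at B3LYP-D3(BJ)/ma-def2-SVP (with p functions on hydrogen). The calculation finds N6-C8 with a bond order of 0.24 at the transition state and C8-Br5 with a bond order of 0.51. N6-C8 stands at 25% of its change in bond order, and C8-Br5 stands at 45% of its change in bond order. On average the two forming and breaking bonds stand at 35% of their change in bond order. The blind forecast that the transition state would be central does not hold: the transition state is early.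

Across the two partners, partner A has given up 0.19 e of charge at the transition state, and partner B has taken up 0.19 e of charge at the transition state. Turning to the frontier orbitals, the gap from the HOMO of partner A to the LUMO of partner B at B3LYP-D3(BJ)/ma-def2-SVP (with p functions on hydrogen), 6.1 eV, is smaller than the gap from the HOMO of partner B to the LUMO of partner A at B3LYP-D3(BJ)/ma-def2-SVP (with p functions on hydrogen), 7.8 eV.

The energies remain. Unless something else is named, an energy here is a free energy (harmonic, 1 atm) at M06-2X/def2-TZVP on geometries from B3LYP-D3(BJ)/ma-def2-SVP (with p functions on hydrogen) in a conductor-like polarizable continuum model of acetonitrile and a barrier is counted from the complex of the two partners; the geometries were optimised in that medium too. The step as a whole comes out with a -21.2 kcal/mol reaction energy at M06-2X/def2-TZVP//B3LYP-D3(BJ)/ma-def2-SVP (with p functions on hydrogen) in a conductor-like polarizable continuum model of acetonitrile, in free energy (harmonic, 1 atm), between the minima at the two ends of the path. For the climb to the saddle point, the calculation gives a 22.8 kcal/mol barrier at M06-2X/def2-TZVP//B3LYP-D3(BJ)/ma-def2-SVP (with p functions on hydrogen) in a conductor-like polarizable continuum model of acetonitrile, in free energy (harmonic, 1 atm), above the complex of the two partners. The blind forecast of 22.0 kcal/mol for the barrier in free energy (harmonic, 1 atm) above the complex of the two partners at M06-2X/def2-TZVP//B3LYP-D3(BJ)/ma-def2-SVP (with p functions on hydrogen) in a conductor-like polarizable continuum model of acetonitrile lies 0.8 kcal/mol under the calculated value and counts as a hit.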